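`C=C/[CH:9]=[N+:1](/C)[O-:5].c1ccc(C[C:4]#[CH:3])nc1`

Look at the ring of five reacting atoms at the saddle point, C9, N1, O5, C3 and C4, in the reaction in front of you: `C=C/[CH:9]=[N+:1](/C)[O-:5].c1ccc(C[C:4]#[CH:3])nc1>>C=C[C@@H:9]1[N:1](C)[O:5][CH:3]=[C:4]1Cc1ccccn1`. As drawn, from left to right, this step is a 1,3-dipolar cycloaddition of a nitrone to an alkyne.

Read the left side with me. What does the one molecule bring? C9 is doubly bonded to N1 and carries a vinyl group. N1 carries a methyl group and O5; it holds the formal positive charge, and O5 holds the formal negative one. What does its partner bring? A triple bond between C3 and C4. C3 is the terminal carbon with its hydrogen, and C4 bears a methylene group that links it to a six-membered ring with one nitrogen.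

Now the right side. Which bonds must form? Two: C9-C4 forms and O5-C3 forms, so a ring closes. C9-N1 drops to a single bond, and C4-C3, triple on the left, stands double on the right.

The saddle point and the minima on both sides were optimised at B3LYP-D3(BJ)/def2-SVP, in gas phase. Every other level you meet today is a single point on those structures. So what happens to the barrier when you keep the structures and change the level? How high does it stand at each level? And what of the reaction energy?

Unless something else is named, barriers are counted from the separated molecules and given in electronic energy, in the gas phase, at B3LYP-D3(BJ)/def2-SVP.

Start with the level that keeps the basis set of the optimisation: going from B3LYP-D3(BJ)/def2-SVP to B3LYP/def2-SVP//B3LYP-D3(BJ)/def2-SVP, in electronic energy in the gas phase, raises the barrier, counted from the separated molecules, by 9.9 kcal/mol. Now take a level with another functional and another basis set: going from B3LYP-D3(BJ)/def2-SVP to M06-2X/6-31G(d)//B3LYP-D3(BJ)/def2-SVP, in electronic energy in the gas phase, raises the barrier, counted from the separated molecules, by 1.5 kcal/mol. What about the remaining level? Going from B3LYP-D3(BJ)/def2-SVP to PBE0-D3(BJ)/def2-TZVP//B3LYP-D3(BJ)/def2-SVP, in electronic energy in the gas phase, raises the barrier, counted from the separated molecules, by 3.6 kcal/mol.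

And the barriers themselves? Your reference for those shifts is a barrier that comes to 9.2 kcal/mol in electronic energy above the separated molecules at B3LYP-D3(BJ)/def2-SVP in the gas phase. On the same structures, the calculation gives a barrier that comes to 19.1 kcal/mol in electronic energy above the separated molecules at B3LYP/def2-SVP//B3LYP-D3(BJ)/def2-SVP in the gas phase. Next stands a barrier that comes to 10.7 kcal/mol in electronic energy above the separated molecules at M06-2X/6-31G(d)//B3LYP-D3(BJ)/def2-SVP in the gas phase. The last of the set is a barrier that comes to 12.8 kcal/mol in electronic energy above the separated molecules at PBE0-D3(BJ)/def2-TZVP//B3LYP-D3(BJ)/def2-SVP in the gas phase.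

Take the two sides of the step in the same order of levels. You begin with a reaction energy that comes to -43.4 kcal/mol in electronic energy between the separate, relaxed molecules of the two sides at B3LYP-D3(BJ)/def2-SVP in the gas phase. Then you have a reaction energy that comes to -34.7 kcal/mol in electronic energy between the separate, relaxed molecules of the two sides at B3LYP/def2-SVP//B3LYP-D3(BJ)/def2-SVP in the gas phase. The third entry is a reaction energy that comes to -49.7 kcal/mol in electronic energy between the separate, relaxed molecules of the two sides at M06-2X/6-31G(d)//B3LYP-D3(BJ)/def2-SVP in the gas phase. You close with a reaction energy that comes to -44.4 kcal/mol in electronic energy between the separate, relaxed molecules of the two sides at PBE0-D3(BJ)/def2-TZVP//B3LYP-D3(BJ)/def2-SVP in the gas phase.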